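Study notes, one pair of cycloadditions, one change between them. The dipole is `COC(=O)[N-:2][N+:3](C)=[CH2:4]`: the ester group sits on N2, which is drawn with the formal negative charge, a methyl sits on N3, which is drawn with the formal positive charge, and C4 is a bare methylene end, double-bonded to N3. The first alkene is `C1CC1[CH:5]=[CH2:8]`, the second `COC[CH:5]=[CH2:8]`. In both, C8 is an unsubstituted methylene end and C5 carries the group. The cyclopropyl reaction as drawn is `COC(=O)[N-:2][N+:3](C)=[CH2:4].C1CC1[CH:5]=[CH2:8]>>COC(=O)[N:2]1[N:3](C)[CH2:4][CH2:8][C@H:5]1C1CC1`, and the methoxymethyl one ends at `COC[C@H:5]1[CH2:8][CH2:4][N:3](C)[N:2]1C(=O)OC`. Reading the drawing: C4-C8 forms and N2-C5 forms in the same step, C4-N3 drops to a single bond, and C8-C5 drops to a single bond. The change therefore stands on an atom that gains a bond. In one member the cyclopropyl ring is attached straight to C5. In the other a saturated carbon stands between C5 and the ether oxygen. Both members go through an exo transition state.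

The forecaster reasoned that C4 is the electrophilic end of the dipole and that partial positive character should develop on C5. It argued that the bent ring bonds of a cyclopropyl group would act like a conjugating donor at that carbon. The methoxymethyl group would offer no such conjugation and should only pull mildly through its oxygen. The forecaster expected the cyclopropyl member to have the lower barrier and guessed a size for the gap.

Unless something else is named, an energy here is an electronic energy at ωB97M-V/def2-TZVP on geometries from B3LYP-D3(BJ)/def2-SVP in the gas phase and a barrier is counted from the separated molecules. On the ordering of the two members, the blind forecast that the cyclopropyl member would have the lower barrier does not hold: the barrier in electronic energy above the separated molecules at ωB97M-V/def2-TZVP//B3LYP-D3(BJ)/def2-SVP in the gas phase for the cyclopropyl member, 8.0 kcal/mol, is higher than that for the methoxymethyl member, 4.5 kcal/mol. The blind forecast of 2.0 kcal/mol for the gap by which the cyclopropyl member would lie below the other, both barriers taken in electronic energy above the separated molecules at ωB97M-V/def2-TZVP//B3LYP-D3(BJ)/def2-SVP in the gas phase, came out 5.5 kcal/mol too large. Going from one member to the other, the barrier in electronic energy above the separated molecules at ωB97M-V/def2-TZVP//B3LYP-D3(BJ)/def2-SVP in the gas phase of the methoxymethyl member lies 3.5 kcal/mol below that of the cyclopropyl member.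

Now the transition states themselves. Before any charges, a note for later me: charges are IAO charges and bond orders are Wiberg bond orders in the IAO basis, at B3LYP-D3(BJ)/def2-SVP. The transition state is early in both members.

C5 carries the varied group. The first thing to ask about is the charge on that atom. The charge on C5 at the transition state of the methoxymethyl member, -0.09 e, is more negative than that at the transition state of the cyclopropyl member, -0.05 e.

Next come the two forming bonds, C4-C8 and N2-C5, and how evenly they change. The synchronicity at the transition state of the cyclopropyl member, 0.76, is smaller than that at the transition state of the methoxymethyl member, 0.86. For the remaining comparisons at this point of the path, the two members are about the same in the mean share of their change in bond order that the two forming bonds have made, the charge on C4, the charge on N2 and the charge on C8, all at the transition state.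

Then the far end of the step, the ring products. Here the reaction energy in electronic energy between the separate, relaxed molecules of the two sides at ωB97M-V/def2-TZVP//B3LYP-D3(BJ)/def2-SVP in the gas phase for the cyclopropyl member, -52.7 kcal/mol, is higher than that for the methoxymethyl member, -55.5 kcal/mol.

One more look, on the geometry's own footing: the barrier in electronic energy above the separated molecules at B3LYP-D3(BJ)/def2-SVP in the gas phase for the methoxymethyl member, -1.2 kcal/mol, is lower than that for the cyclopropyl member, 1.7 kcal/mol.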